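`Fc1cccc([N:3]=[N+:2]=[N-:1])c1.O=[N+]([O-])[CH:9]=[CH2:4]>>O=[N+]([O-])[C@H:9]1[N:1]=[N:2][N:3](c2cccc(F)c2)[CH2:4]1`

`Fc1ccc([N:3]=[N+:2]=[N-:1])cc1.O=[N+]([O-])[CH:9]=[CH2:4]>>O=[N+]([O-])[C@@H:9]1[N:1]=[N:2][N:3](c2ccc(F)cc2)[CH2:4]1`

Read from left to right, both reactions drawn here are of one class: each is a 1,3-dipolar cycloaddition of an azide to an alkene.

The alkene is the same in the 3-fluorophenyl member and the 4-fluorophenyl member: a two-carbon unit whose C9 bears a nitro group and whose C4 is a methylene end, joined by a carbon-carbon double bond. The azide chain is also common to both: three nitrogens in a row, with N1 at the free end carrying the formal negative charge, N2 in the middle carrying the formal positive charge, and N3 bonded to the aromatic ring. The bond changes are the same in both reactions. Two bonds form, N3-C4 and N1-C9, and C4-C9 and N2-N3 each drop to a single bond. As drawn, no bond breaks. The one group that is changed is the fluorine on the aromatic ring. It stands on no atom that gains a bond and on no atom next to one: N3 gains a bond, the ring carbon attached to N3 is next to it, and the fluorine lies beyond that carbon. In the 3-fluorophenyl member it sits meta to the ring carbon attached to N3, and in the 4-fluorophenyl member para to it. Each product is a five-membered ring made of N1, N2, N3, C4 and C9, a triazoline, with a nitrogen-nitrogen double bond between N1 and N2, the aromatic ring on N3, a methylene at C4 and the nitro group on C9.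

Every barrier below is an electronic energy in the gas phase; either member's barrier starts from the separated molecules; the energies at both levels rest on the geometries optimised at B3LYP-D3(BJ)/def2-SVP; a gap is called only where it is larger than 1.0 kcal/mol.

At M06-2X/def2-TZVP one finds a barrier of 18.0 kcal/mol for the 3-fluorophenyl member and of 17.1 kcal/mol for the 4-fluorophenyl member; at 0.9 kcal/mol apart the two are too close to call.

At ωB97M-V/def2-TZVP the calculation gives 15.9 kcal/mol for the 3-fluorophenyl member and 14.8 kcal/mol for the 4-fluorophenyl member; the gap is 1.1 kcal/mol, and the lower barrier is the 4-fluorophenyl member's.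

Between M06-2X/def2-TZVP and ωB97M-V/def2-TZVP the two barriers move by -2.1 kcal/mol (the 3-fluorophenyl member) and -2.3 kcal/mol (the 4-fluorophenyl member); the 4-fluorophenyl member's barrier less the 3-fluorophenyl member's makes a gap of -0.9 kcal/mol before the change and of -1.1 kcal/mol after, a move of 0.2 kcal/mol.

For the 490 pairs counted in this class, which 505 reactions make up, a single barrier moves by a median of 2.3 kcal/mol, the gap of a pair by a median of 0.2 kcal/mol, signs left aside; eight of ten gaps stay within 0.4 kcal/mol; the order that is called at M06-2X/def2-TZVP, in 271 pairs, stands at ωB97M-V/def2-TZVP in 256, is turned round in none and is too close to call in 15; this pair is among those counted.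

If a further pair of this class is in question, the gap at M06-2X/def2-TZVP carries over to ωB97M-V/def2-TZVP as it is, within 0.4 kcal/mol in eight cases of ten; a single barrier is another matter: its median move, 2.3 kcal/mol, is at least twice the gap's, 0.2 kcal/mol; how true either level is lies outside these numbers.

Worked on this pair: a move of 0.2 kcal/mol, within the allowance of 0.4 kcal/mol; and an order that cannot be called at M06-2X/def2-TZVP is called at ωB97M-V/def2-TZVP: the lower barrier is the 4-fluorophenyl member's.

How often such an estimate holds was counted on some computed cases of the class; for further cases it may hold less often.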